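`O=C1[C@@H](O)[CH2:8][NH:5][CH2:4]1`

Three things happen to the σ bonds as drawn: C8-H8 breaks, C4-H4 breaks, and H8-H4 forms. That, with the C=O dropping to a single bond and the bond from the carbonyl carbon to C4 rising to a double bond, is the whole of the step `O=C1[C@@H](O)[CH2:8][NH:5][CH2:4]1>>[H][H].[O-]C1=[CH:4][NH:5][CH+:8][C@@H]1O`. The reactant `O=C1[CH2:4][NH:5][CH2:8][C@@H]1O` is a five-membered ring holding one nitrogen, N5, with C4 on one side of it and C8 on the other. Each of these two carbons gives up one hydrogen, and the two hydrogens leave as `[H][H]`. What stays is `[O-]C1=[CH:4][NH:5][CH+:8][C@@H]1O`, drawn with a negative formal charge on the oxygen that was the carbonyl oxygen and a positive formal charge on C8. At the saddle point the reacting atoms form a ring of five: H4, C4, N5, C8 and H8.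

What has to be known before any height is quoted? From where it is counted, and with which method the structures were found. Throughout, barriers are counted from the minimum at the reactant end of the path; unless something else is named they are given in electronic energy, in the gas phase, at B3LYP-D3(BJ)/def2-SVP.

How high is the climb on the geometry's own terms? The calculation gives a barrier of 60.5 kcal/mol in electronic energy above the minimum at the reactant end of the path at B3LYP-D3(BJ)/def2-SVP in the gas phase.

Does that number belong to the step, or to the method? How does it look when the same functional is taken without its dispersion term, and how with another functional and another basis set? For the first question the calculation gives a barrier of 62.4 kcal/mol in electronic energy above the minimum at the reactant end of the path at B3LYP/def2-SVP//B3LYP-D3(BJ)/def2-SVP in the gas phase. For the second it gives a barrier of 67.6 kcal/mol in electronic energy above the minimum at the reactant end of the path at ωB97M-V/def2-TZVP//B3LYP-D3(BJ)/def2-SVP in the gas phase.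

And where does the path end, counted against its start? The calculation yields a reaction energy of 44.3 kcal/mol in electronic energy between the minima at the two ends of the path at B3LYP-D3(BJ)/def2-SVP in the gas phase. Beside it the calculation gives a reaction energy of 44.3 kcal/mol in electronic energy between the minima at the two ends of the path at B3LYP/def2-SVP//B3LYP-D3(BJ)/def2-SVP in the gas phase. Next to it stands a reaction energy of 52.2 kcal/mol in electronic energy between the minima at the two ends of the path at ωB97M-V/def2-TZVP//B3LYP-D3(BJ)/def2-SVP in the gas phase.

Now the differences in the barrier themselves, in the same order. According to the calculation, at B3LYP-D3(BJ)/def2-SVP, in electronic energy, the D3(BJ) dispersion term lowers the barrier, counted from the minimum at the reactant end of the path, by 1.9 kcal/mol. As for the change of functional and basis set, going from B3LYP-D3(BJ)/def2-SVP to ωB97M-V/def2-TZVP//B3LYP-D3(BJ)/def2-SVP, in electronic energy in the gas phase, raises the barrier, counted from the minimum at the reactant end of the path, by 7.1 kcal/mol.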